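`CC(=O)[C:2]1=[CH:4][CH:3]=[CH:8][C:1](C)(C)[S:7]1>>CC(=O)[C:2](/[CH:4]=[CH:3]\[CH:8]=[C:1](C)C)=[S:7]`

`CCO[C:2]1=[CH:4][CH:3]=[CH:8][C:1](C)(C)[S:7]1>>CCO[C:2](/[CH:4]=[CH:3]\[CH:8]=[C:1](C)C)=[S:7]`

Read from left to right, both reactions drawn here are of one class: each is a six-electron ring opening of a 2H-thiopyran, in which the bond from sulfur to the saturated ring carbon breaks, to an open-chain thiocarbonyl compound with a cis middle double bond.

What stays the same in both reactions is the ring and the way it opens. The acetyl member and the ethoxy member each start from a six-membered ring with one sulfur in it and two ring double bonds. Going round the ring: S7, C2, C4, C3, C8, C1, then back to S7. C1 is the saturated ring carbon and carries two methyl groups. S7-C1 breaks, and no new bond forms between atoms that were apart. Around the ring, as drawn, S7-C2 rises to a double bond, C1-C8 rises to a double bond and C3-C4 rises to a double bond, while C8-C3 drops to a single bond and C4-C2 drops to a single bond.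

The one group that changes sits on C2: an acetyl group, joined through its carbonyl carbon, in the acetyl member, and an ethoxy group, joined through its oxygen, in the ethoxy member. C2 is bonded to S7, so the group stands next to an atom of the breaking bond. Each product is an open chain. At one end, C2 holds the changed group and carries S7 as a thiocarbonyl sulfur. At the other end, C1 keeps its two methyl groups and is double-bonded to C8.

Each structure is the one optimised at B3LYP-D3(BJ)/def2-SVP, whatever the level of its energy; the two barriers have one kind of zero: the reactant at its lowest located minimum; no lower barrier is named where the two lie within 1.0 kcal/mol; the barriers are told in electronic energy, in the gas phase.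

The barriers at M06-2X/def2-TZVP are 29.9 kcal/mol for the acetyl member and 24.4 kcal/mol for the ethoxy member, a gap of 5.5 kcal/mol with the ethoxy member as the lower.

At ωB97M-V/def2-TZVP, the acetyl member has a barrier of 31.4 kcal/mol and the ethoxy member one of 25.4 kcal/mol, a gap of 6.0 kcal/mol with the ethoxy member as the lower.

Between M06-2X/def2-TZVP and ωB97M-V/def2-TZVP the two barriers move by +1.5 kcal/mol (the acetyl member) and +1.0 kcal/mol (the ethoxy member): the gap (the ethoxy member's barrier less the acetyl member's) goes from -5.5 kcal/mol to -6.0 kcal/mol and so moves by 0.5 kcal/mol.

Over 263 counted pairs, made of 242 reactions of this class, the same change of level moves a barrier by 1.2 kcal/mol in the median and a pair's gap by 0.2 kcal/mol, sizes without sign; eight of ten gaps move by 0.4 kcal/mol or less; among the 154 pairs with a called gap at M06-2X/def2-TZVP the order is the same at ωB97M-V/def2-TZVP for 148, the other way round for none and too close to call for 6; the count holds this pair too.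

Where a further pair of the class comes in, the gap at ωB97M-V/def2-TZVP is usually found within 0.4 kcal/mol of the gap at M06-2X/def2-TZVP; a single barrier is another matter: its median move, 1.2 kcal/mol, is at least twice the gap's, 0.2 kcal/mol; these numbers leave aside how near either level comes to the truth.

The gap of this pair moves by 0.5 kcal/mol, which lies beyond the 0.4 kcal/mol of eight in ten; the pair's order holds: the ethoxy member has the lower barrier at M06-2X/def2-TZVP and at ωB97M-V/def2-TZVP.

How often such an estimate holds was counted on some computed cases of the class; for further cases it may hold less often.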